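Start with what is drawn. The reactant `[H]/N=C/N(C)C[CH2:7][CH2:8][OH:1]` is a chain with a hydroxyl group at one end and an amidine nitrogen, which also carries a methyl group, at the other. The carbinol carbon C8 bears the oxygen O1, the hydrogen H8 and one further hydrogen, and its only carbon neighbour is the methylene carbon C7. One more methylene group separates C7 from the nitrogen. The products are the small fragment `[H]/[O+:1]=[C-:8]\[H]`, in which C8 keeps only O1 and one hydrogen, and the shortened chain `[H]/N=C/N(C)C[CH3:7]`, in which C7 has become a methyl end. Three things must therefore happen in the drawn structures. C8-C7 breaks, C8-H8 breaks, and C7-H8 forms. The atoms C7, C8 and H8 make up a three-membered ring as the hydrogen passes across, with O1 standing outside it.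

What would one expect from the structures alone? The forecaster reasoned that the amidine end should count for little in the outcome. It thought of the step run backwards, as the small fragment inserting into a bond between carbon and hydrogen, and expected that backward step to cost almost nothing. The forecaster inferred that the forward barrier should be set almost wholly by the reaction energy. The forecaster argued that the loss of two bonds against one gained, plus a divalent carbon, should be very costly, and that the hydroxyl group would ease this only in part. The forecaster concluded that the transition state should lie late. On the sequence, the forecaster pictured C8-C7 coming apart while H8 still sat on C8, and expected the hydrogen to cross only afterwards. The path would then show two stages over a single saddle point.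

Now to the path itself, followed from the reactant end. Two conventions are needed: energies are given in electronic energy at B3LYP-D3(BJ)/def2-SVP in the gas phase, unless something else is named, and a barrier is counted from the minimum at the reactant end of the path, and by bond order is meant the Wiberg bond order in the IAO basis.

The place to look is the triangle of C7, C8 and H8 at the top of the climb. There, 32% into the stretch of the path in which the bonds change, the electronic energy at B3LYP-D3(BJ)/def2-SVP in the gas phase stands at 86.1 kcal/mol above the minimum at the reactant end of the path; C7-H8 is 1.39 Å long (bond order 0.35), C8-H8 is 1.23 Å long (0.59), C8-C7 is 2.25 Å long (0.55). This is the saddle point, and the transition state lies at 32% of the stretch of the path in which the bonds change. On its position, the blind forecast that the transition state would be late does not hold: judged by how far the bond changes have come, the transition state is early.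

How high is the top? The path's own level yields a barrier of 86.1 kcal/mol in electronic energy above the minimum at the reactant end of the path at B3LYP-D3(BJ)/def2-SVP in the gas phase. A single-point energy on the same geometry gives a barrier of 89.5 kcal/mol in electronic energy above the minimum at the reactant end of the path at ωB97M-V/def2-TZVP//B3LYP-D3(BJ)/def2-SVP in the gas phase. Regarding the height, the blind forecast of 82.0 kcal/mol for the barrier in electronic energy above the minimum at the reactant end of the path at B3LYP-D3(BJ)/def2-SVP in the gas phase was 4.1 kcal/mol too low.

Next comes the question of how the three bonds share the stretch. For the carbon-carbon bond, C8-C7 is half changed at 34% of the stretch of the path in which the bonds change. For the two bonds to the hydrogen, C7-H8 is half changed at 37% of that stretch, and C8-H8 is half changed at 37% of that stretch. The blind forecast that the path would run in two stages does not hold: along the path the bonds change in one stage. As for the sequence, the forecast that C8-C7 would change before C7-H8 along the path stays open: the calculation does not settle it.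

What remains is to look at the far end of the stretch, where the two fragments stand apart and H8 sits on the new methyl group. At that end, 98% into the stretch of the path in which the bonds change, the electronic energy at B3LYP-D3(BJ)/def2-SVP in the gas phase stands at 72.8 kcal/mol above the minimum at the reactant end of the path; C7-H8 is 1.10 Å long (bond order 0.91), C8-H8 is 2.06 Å long (0.05), C8-C7 is 2.82 Å long (0.05). At this level, the backward step from there to the saddle point costs more than the forecaster's guess of almost nothing.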